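I start with what is drawn. The acetyl member is `CC(=O)[CH:1]=[N+:7]=[N-:8].C[C:3]#[C:6]c1ccco1>>CC(=O)[C@H:1]1[N:7]=[N:8][C:3](C)=[C:6]1c1ccco1`. The hydrogen member is `[CH2:1]=[N+:7]=[N-:8].C[C:3]#[C:6]c1ccco1>>C[C:3]1=[C:6](c2ccco2)[CH2:1][N:7]=[N:8]1`. The alkyne `C[C:3]#[C:6]c1ccco1` is the same in both. C3 carries a methyl group and C6 carries a furyl ring. In the acetyl member C1 carries an acetyl group and one hydrogen. In the hydrogen member a second hydrogen stands in that place. Two bonds form, C1-C6 and N8-C3. A ring of five atoms closes. The one change sits on C1, an atom that gains a bond.

Now the forecast from the structures alone. The forecaster reasoned that the furyl ring would make the alkyne a poor acceptor. It pictured C1 attacking the alkyne as the nucleophile. The forecaster thought the acetyl group would pull electron density away from C1 and stabilize the diazo compound in its ground state. That should make C1 a weaker nucleophile. The forecaster expected more distortion energy to be needed to bend the stabilized dipole into the transition-state geometry. With only hydrogens on C1 the parent should be the stronger nucleophile. The forecaster expected the hydrogen member to have the lower barrier. It guessed a size for the gap as well.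

Unless the sentence names something else, read every energy as electronic energy at ωB97M-V/def2-TZVP on geometries from B3LYP-D3(BJ)/def2-SVP in the gas phase and every barrier as measured from the separated molecules. The blind forecast that the hydrogen member would have the lower barrier holds: the barrier in electronic energy above the separated molecules at ωB97M-V/def2-TZVP//B3LYP-D3(BJ)/def2-SVP in the gas phase for the hydrogen member, 16.0 kcal/mol, is lower than that for the acetyl member, 19.0 kcal/mol. On the size of the gap, the blind forecast of 4.0 kcal/mol for the gap by which the hydrogen member would lie below the other, both barriers taken in electronic energy above the separated molecules at ωB97M-V/def2-TZVP//B3LYP-D3(BJ)/def2-SVP in the gas phase, came out 1.0 kcal/mol too large, which counts as a hit.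

I put it as one step, from hydrogen to acetyl on C1: the barrier in electronic energy above the separated molecules at ωB97M-V/def2-TZVP//B3LYP-D3(BJ)/def2-SVP in the gas phase of the acetyl member lies 3.0 kcal/mol above that of the hydrogen member.

I turn to the two transition states. Charges are IAO charges and bond orders are Wiberg bond orders in the IAO basis, at B3LYP-D3(BJ)/def2-SVP. I take C1-C6 now, the new bond at the carbon that carries the change, and I look at the alkyne carbons with it. The two members are about the same in the share of its change in bond order that C1-C6 has made, the charge on C6 and the charge on C3, all at the transition state.

Next I take N8-C3, the other new bond, at the terminal nitrogen. The share of its change in bond order that N8-C3 has made at the transition state of the acetyl member, 27%, is larger than that at the transition state of the hydrogen member, 21%.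

I commit to the charges on the two atoms that differ. On the diazo carbon, the charge on C1 at the transition state of the acetyl member, -0.17 e, is more positive than that at the transition state of the hydrogen member, -0.28 e. At the terminal nitrogen, the charge on N8 at the transition state of the hydrogen member, -0.11 e, is more negative than that at the transition state of the acetyl member, -0.08 e.

Now the position on the path. The transition state is early in both members.

Where does the step end? The reaction energy in electronic energy between the separate, relaxed molecules of the two sides at ωB97M-V/def2-TZVP//B3LYP-D3(BJ)/def2-SVP in the gas phase for the acetyl member, -51.6 kcal/mol, is higher than that for the hydrogen member, -58.6 kcal/mol.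

I take one more look at the pair of barriers, on the geometries' own functional and basis. The barrier in electronic energy above the separated molecules at B3LYP-D3(BJ)/def2-SVP in the gas phase for the hydrogen member, 12.6 kcal/mol, is lower than that for the acetyl member, 15.2 kcal/mol.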